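Question: for the step `CC[C@@H]1[C@@H]([N+](=O)[O-])[C@@H:6]2[CH:3]=[CH:8][C@H:2]1[N:4]=[N:9]2>>CC[C@@H]1[C@@H]([N+](=O)[O-])[CH:6]=[CH:3][CH:8]=[CH:2]1.[N:4]#[N:9]`, how high is the barrier, and how far does that number differ from one level of theory to the next?

Two bonds have to break, C2-N4 and N9-C6, and no pair of atoms that was unbonded becomes bonded. The rest of the change is a shift among bonds already in place. N4-N9 rises to a triple bond and leaves as `N#N`. C3-C8 drops to a single bond, while C2-C8 and C6-C3 each rise to a double bond. The reactant is bicyclic, with C2 and C6 as its bridgeheads, joined by three bridges of two atoms each: the two nitrogens, C3 and C8, and the pair of saturated carbons that carry the ethyl and nitro groups. Those two carbons stay in the six-membered carbon ring of `CC[C@H]1C=CC=C[C@@H]1[N+](=O)[O-]`. As drawn, from left to right, this step is a retro-Diels-Alder loss of dinitrogen from the bicyclic adduct of an azine and an alkene.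

The saddle point and the minima on both sides were optimised at B3LYP-D3(BJ)/def2-SVP, and every other level is a single point on those geometries. How high is the saddle point at its own level, and what do the other levels give for it? Read every energy as electronic energy at B3LYP-D3(BJ)/def2-SVP in the gas phase unless the sentence names something else, and every barrier as measured from the reactant at its lowest located minimum. The optimised structures give a barrier of 6.0 kcal/mol in electronic energy above the reactant at its lowest located minimum at B3LYP-D3(BJ)/def2-SVP in the gas phase. The next functional gives a barrier of 9.5 kcal/mol in electronic energy above the reactant at its lowest located minimum at PBE0-D3(BJ)/def2-SVP//B3LYP-D3(BJ)/def2-SVP in the gas phase. Its companion with the other basis set gives a barrier of 8.7 kcal/mol in electronic energy above the reactant at its lowest located minimum at PBE0-D3(BJ)/def2-TZVP//B3LYP-D3(BJ)/def2-SVP in the gas phase.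

Now the energy of the whole step. For the loss of dinitrogen the calculation has a -35.5 kcal/mol reaction energy in electronic energy between the separate, relaxed molecules of the two sides at B3LYP-D3(BJ)/def2-SVP in the gas phase. Next comes a -27.0 kcal/mol reaction energy in electronic energy between the separate, relaxed molecules of the two sides at PBE0-D3(BJ)/def2-SVP//B3LYP-D3(BJ)/def2-SVP in the gas phase, and then a -31.1 kcal/mol reaction energy in electronic energy between the separate, relaxed molecules of the two sides at PBE0-D3(BJ)/def2-TZVP//B3LYP-D3(BJ)/def2-SVP in the gas phase.

How far apart do the barriers lie? In the same order of levels, set against B3LYP-D3(BJ)/def2-SVP, PBE0-D3(BJ)/def2-SVP//B3LYP-D3(BJ)/def2-SVP raises the barrier, counted from the reactant at its lowest located minimum, by 3.5 kcal/mol, both in electronic energy in the gas phase. Then, set against B3LYP-D3(BJ)/def2-SVP, PBE0-D3(BJ)/def2-TZVP//B3LYP-D3(BJ)/def2-SVP raises the barrier, counted from the reactant at its lowest located minimum, by 2.7 kcal/mol, both in electronic energy in the gas phase. Outside that comparison, ωB97M-V/def2-TZVP, which benchmarks usually find more accurate, gives this step a reaction energy of -38.4 kcal/mol on the same geometries.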